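`CC(=O)O/[C:2](=[CH:7]/[C:4](C)=[O:8])[CH3:9]`

The reactant is built around the alkene carbon C2, which carries an acetoxy group through its ester oxygen and a methyl group, C9. C2 is doubly bonded to C7, a carbon with one hydrogen. C7 is joined to C4, a carbonyl carbon that bears the oxygen O8 and a second methyl group. The atoms C9, C2, C7, C4 and O8 thus form an unbranched chain. H9, one of the hydrogens of C9, sits at one end of this chain and O8 stands at the other. Read along the chain, the drawn bonds run single, double, single, double. The reaction as drawn is `CC(=O)O/[C:2](=[CH:7]/[C:4](C)=[O:8])[CH3:9]>>CC(=O)O[C:2](/[CH:7]=[C:4](/C)[OH:8])=[CH2:9]`.

The step drawn here, read from left to right, is a [1,5] sigmatropic shift of hydrogen from a methyl group, cis to the carbonyl group, to the oxygen of an enone or enal, giving a dienol.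

In the drawn product, the former H9 sits on O8, so H9-O8 forms and H9-C9 breaks. The bonds of the chain swap their drawn orders: C9-C2 rises to a double bond, C2-C7 drops to a single bond, C7-C4 rises to a double bond, and C4-O8 drops to a single bond. C9 is now a methylene end and O8 a hydroxyl oxygen. The acetoxy group stays on C2 and the methyl group stays on C4 in both structures.

Unless something else is named, barriers are counted from the minimum at the reactant end of the path and given in electronic energy, in the gas phase, at B3LYP-D3(BJ)/def2-SVP, and the bond orders are of Wiberg's kind, in the IAO basis and the charges are IAO charges.

H9 is bonded to C9 in the reactant and to O8 in the product, so the two bonds to follow are H9-C9 and H9-O8. On the computed path, once 24% of the stretch of the path in which the bonds change lies behind, the electronic energy at B3LYP-D3(BJ)/def2-SVP in the gas phase has come to 15.7 kcal/mol above the minimum at the reactant end of the path; H9-O8 measures 1.59 Å (bond order 0.12), H9-C9 measures 1.12 Å (0.78).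

Where does the transition state lie? The transition state lies at 45% of the stretch of the path in which the bonds change.

How high does it stand? The calculation gives a 26.8 kcal/mol barrier in electronic energy above the minimum at the reactant end of the path at B3LYP-D3(BJ)/def2-SVP in the gas phase. Beside it stands a 29.4 kcal/mol barrier in electronic energy above the minimum at the reactant end of the path at ωB97M-V/def2-TZVP//B3LYP-D3(BJ)/def2-SVP in the gas phase.

How far have H9-C9 and H9-O8 changed at that saddle point? At the transition state the two forming and breaking bonds stand, on average, at 55% of their change in bond order; under 40% counts as early and over 60% as late, so it is central; the per cent of the stretch measures something else, the place on the way. The path has a single stage.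

Past the transition state, the atoms to look at are again H9, C9 and O8. In the calculation, once 77% of the stretch of the path in which the bonds change lies behind, the electronic energy at B3LYP-D3(BJ)/def2-SVP in the gas phase has come to 18.7 kcal/mol above the minimum at the reactant end of the path; H9-O8 measures 0.99 Å (bond order 0.73), H9-C9 measures 1.77 Å (0.11).

From the point at 77% of that stretch the energy has 6.3 kcal/mol yet to fall to the minimum at the product end of the path. For the whole step, the computed path arrives at a reaction energy that comes to 12.4 kcal/mol in electronic energy between the minima at the two ends of the path at B3LYP-D3(BJ)/def2-SVP in the gas phase.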